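The forecaster thought at once of an oxygen walking across three carbons. I follow that thought from the drawings. The reactant is `C/[CH:3]=[C:2](\C)[C:6](=O)[O:5]N`. O5 carries the amino group and is bonded to C6, the carbonyl carbon. C6 is bonded to C2, and C2 is doubly bonded to C3. The product is `C[CH:3]([O:5]N)[C:2](C)=[C:6]=O`. There O5 is on C3, and C6 is the middle carbon of a ketene unit.

I list the changes. C3-O5 forms. C6-O5 breaks. C2-C3 drops to a single bond. C6-C2 rises to a double bond. The reacting atoms C6, O5, C3 and C2 close a ring of four atoms at the transition state.

Now the forecaster's reasoning. The forecaster reasoned that the starting ester would profit from conjugation between the alkene and the carbonyl group. It reasoned that the lone pairs on O5 would stabilise the ester as well. The forecaster judged that the ketene should be the less stable partner. It thought that O5 on a saturated carbon would give nothing back. The small ring at the saddle point was expected to add to the cost. The forecaster thought that an in-plane lone pair on O5 might soften the climb without removing the cost. The methyl groups and the amino group were expected to help only slightly. On all this the forecaster expected a high barrier.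

The next step in its thinking concerns position. The forecaster reasoned that a strongly endothermic step should have a late transition state. It expected the saddle point to look like the ketene. The forming bond C3-O5 should then already be fairly short. The breaking bond C6-O5 should be stretched past a normal single bond.

I turn to the geometry that the calculation gives. The saddle point has 1.98 Å for C3-O5 and 1.63 Å for C6-O5 at the transition state. For reference, the calculation puts C6-O5 at 1.37 Å at the reactant end of the path, and it puts C3-O5 at 1.43 Å at the product end of the path. The saddle point carries a single imaginary frequency of 495i cm-1. In that motion, of the stretching of the two forming and breaking bonds in the imaginary mode, C3-O5 makes up 64%.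

How far have the bonds changed? A convention comes in here: the bond orders are of Wiberg's kind, in the IAO basis and the charges are IAO charges, at B3LYP-D3(BJ)/def2-SVP. The calculation gives a bond order of 0.41 for C3-O5 at the transition state and a bond order of 0.61 for C6-O5. The carbon skeleton shows a bond order of 1.21 for C2-C3 and a bond order of 1.39 for C6-C2. By the calculation, the two forming and breaking bonds have made 42% of their change in bond order on average. As for the sequence, along the path C3-O5 and C6-O5 change together. I also check the course of the path: the path runs in one stage.

What about charge at the carbon that receives the oxygen? The calculation gives a charge of -0.09 e on C3 at the reactant end of the path, and then a charge of 0.12 e on C3 at the transition state.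

Now I need energies. Their convention: energies are given in electronic energy at M06-2X/def2-TZVP//B3LYP-D3(BJ)/def2-SVP in the gas phase, unless something else is named, and a barrier is counted from the minimum at the reactant end of the path. The calculation gives a barrier of 59.0 kcal/mol in electronic energy above the minimum at the reactant end of the path at M06-2X/def2-TZVP//B3LYP-D3(BJ)/def2-SVP in the gas phase. It also gives a reaction energy of 14.8 kcal/mol in electronic energy between the minima at the two ends of the path at M06-2X/def2-TZVP//B3LYP-D3(BJ)/def2-SVP in the gas phase. I check the other levels too: the same saddle point gives a barrier in electronic energy above the minimum at the reactant end of the path in the gas phase of 53.2 kcal/mol at B3LYP-D3(BJ)/def2-SVP, 56.2 kcal/mol at ωB97M-V/def2-TZVP and 59.0 kcal/mol at M06-2X/def2-TZVP.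

I go through the guesses one at a time. On the height of the climb: the blind forecast of 52.0 kcal/mol for the barrier in electronic energy above the minimum at the reactant end of the path at M06-2X/def2-TZVP//B3LYP-D3(BJ)/def2-SVP in the gas phase came out 7.0 kcal/mol too low. On where the saddle point lies along the path: the blind forecast that the transition state would be late does not hold: the saddle point is central. On the bond to C3: the blind forecast of 1.88 Å for C3-O5 at the transition state came out 0.10 Å too short, which counts as a hit. On the bond to C6: the forecast of 1.98 Å for C6-O5 came out 0.35 Å too long.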